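The forecaster pictured one event on seeing `F[C:2]([CH:6]=[CH2:9])=[CH2:3].Clc1ccccc1[CH:5]=[O:1]>>F[C:2]1=[CH:6][CH2:9][C@@H:5](c2ccccc2Cl)[O:1][CH2:3]1`: the carbon-oxygen double bond of the aldehyde adding across the four-carbon chain in a single transition state. The step drawn here, read from left to right, is a hetero-Diels-Alder reaction of a diene with a heterodienophile. Partner A is `[CH2:9]=[CH:6][C:2](=[CH2:3])F`, which bears C2, C3, C6 and C9, and partner B is `[O:1]=[CH:5]c1ccccc1Cl`, which bears O1 and C5. The drawn product holds a six-membered ring of C2, C6, C9, C5, O1 and C3, with the fluorine still on C2 and the chlorophenyl group on C5. Two bonds form, C9-C5 and C3-O1. C5-O1 drops to a single bond, C9-C6 and C2-C3 drop to single bonds, and C6-C2 rises to a double bond.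

The forecaster reasoned that partner A would act as the nucleophile and the carbonyl carbon C5 as the electrophile. The fluorine on C2 was thought to push electron density toward the remote end C9, so C9 was taken for the nucleophilic end of partner A, probably mistakenly, since the fluorine donates toward C3 and makes that the likelier nucleophilic end. In the forecaster's picture, the oxygen should then close onto C3 beside the fluorinated carbon. The forecaster judged the electronic match to be slight, so it expected the barrier to stay in the range of an unactivated carbonyl partner. The chlorine on the ring should help C5 only a little. An aromatic aldehyde should be a weaker partner than a simple aliphatic one because conjugation would stabilize its ground state. The forecaster reasoned that no catalyst would be there to polarize the carbonyl group. The forecaster inferred a single figure for the barrier from these points. Attack at the carbonyl carbon should lead and the oxygen should come behind it, so the forecaster expected C9-C5 to be the more developed of the two new bonds. It guessed a distance for each, with C9-C5 the shorter contact and C3-O1 the longer. It reasoned that the energy released and the height of the barrier should make the transition state central.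

The energies come next, and here the level is ωB97M-V/def2-TZVP//B3LYP-D3(BJ)/def2-SVP in the gas phase, energies are told in electronic energy and a barrier is measured from the separated molecules, save where something else is named. This step's numbers are for its exo transition state, which lies above the endo one. In the calculation, the barrier in electronic energy above the separated molecules in the gas phase, always with the saddle point and the minima on both sides as optimised at B3LYP-D3(BJ)/def2-SVP, comes to 23.0 kcal/mol at B3LYP-D3(BJ)/def2-SVP, 22.3 kcal/mol at B3LYP-D3(BJ)/6-31G(d), 26.8 kcal/mol at M06-2X/6-311+G(d,p), 23.2 kcal/mol at PBE0-D3(BJ)/def2-TZVP and 28.8 kcal/mol at ωB97M-V/def2-TZVP. The blind forecast of 27.0 kcal/mol for the barrier in electronic energy above the separated molecules at ωB97M-V/def2-TZVP//B3LYP-D3(BJ)/def2-SVP in the gas phase was 1.8 kcal/mol too low, which counts as a hit. The step as a whole comes with a -25.1 kcal/mol reaction energy between the separate, relaxed molecules of the two sides, in electronic energy at ωB97M-V/def2-TZVP//B3LYP-D3(BJ)/def2-SVP in the gas phase. Splitting the saddle point into its two partners gives a second view of its height: the 28.8 kcal/mol of electronic energy to distort partner A, the 12.5 kcal/mol of electronic energy to distort partner B and the electronic interaction energy of -18.3 kcal/mol between them add up to the barrier of 23.0 kcal/mol in electronic energy above the separated molecules at B3LYP-D3(BJ)/def2-SVP in the gas phase. Of the two partners, the electronic distortion energy of partner B at B3LYP-D3(BJ)/def2-SVP in the gas phase, 12.5 kcal/mol, is smaller than that of partner A, 28.8 kcal/mol. Between the frontier orbitals of the two molecules, the gap from the HOMO of partner B to the LUMO of partner A at B3LYP-D3(BJ)/def2-SVP, 5.9 eV, is larger than the gap from the HOMO of partner A to the LUMO of partner B at B3LYP-D3(BJ)/def2-SVP, 4.5 eV.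

The geometry of the saddle point comes next, beginning with the new carbon-carbon contact. The optimised structure has a C9-C5 distance of 2.12 Å at the transition state. The forecast of 2.05 Å for C9-C5 was 0.07 Å too short, which counts as a hit. The new carbon-oxygen contact appears in the same structure, which has a C3-O1 distance of 1.94 Å. The forecast of 2.35 Å for C3-O1 was 0.41 Å too long. The product end of the path carries a C9-C5 distance of 1.54 Å at the product end of the path and a C3-O1 distance of 1.41 Å.

Electronic structure is the last question. The charges are IAO charges and the bond orders are of Wiberg's kind, in the IAO basis, at B3LYP-D3(BJ)/def2-SVP. On charge, partner A has given up 0.22 e of charge at the transition state, and partner B has taken up 0.22 e of charge at the transition state. Along the four-carbon chain the saddle point has C9-C6 with a bond order of 1.42 at the transition state, C6-C2 with a bond order of 1.40 and C2-C3 with a bond order of 1.37. The old carbonyl unit has C5-O1 with a bond order of 1.39. The two new contacts show C9-C5 with a bond order of 0.44 and C3-O1 with a bond order of 0.43. Measured against the whole path, C9-C5 stands at 45% of its change in bond order, and C3-O1 stands at 44% of its change in bond order. At the transition state, C9-C5 and C3-O1 are about equally far along. The blind forecast that the transition state would be central holds: the transition state is central.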